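Which bonds change in the step `Fc1ccccc1[C:3]#[N+:7][S-:2].O=C[CH:9]=[CH2:6]>>O=C[C@@H:9]1[C:3](c2ccccc2F)=[N:7][S:2][CH2:6]1`, and how high is its barrier?

C3-C9 and S2-C6 have to form, C3-N7 drops to a double bond, and C9-C6 drops to a single bond. Those are the four changes that the drawn structures demand, and all four belong to the same step.

The reactant `Fc1ccccc1[C:3]#[N+:7][S-:2]` carries three reacting atoms in a row. C3 is triply bonded to N7, N7 bears a formal positive charge, and S2, bonded to N7, bears a formal negative charge. C3 also carries a phenyl ring with a fluorine atom on the ring carbon next to the point of attachment, and this ring and its fluorine appear unchanged in the product. The reactant `O=C[CH:9]=[CH2:6]` brings a carbon-carbon double bond between C9 and C6. C9 carries the aldehyde group, and C6 is a methylene end. The carbon-oxygen double bond of that aldehyde group stands in both the reactant and the product, and none of its atoms has a label.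

Laying the ends of the row against the double bond gives the connectivity: C3 is joined to C9, and S2 is joined to C6. The product `O=C[C@@H:9]1[C:3](c2ccccc2F)=[N:7][S:2][CH2:6]1` has a ring that runs through C9, C3, N7, S2 and C6, five atoms in all, and closes back to C9. As drawn, the product carries no formal charges: N7 is a neutral nitrogen, double-bonded to C3 and single-bonded to S2, and S2 is a neutral sulfur with single bonds to N7 and C6. C9 holds the aldehyde group and one hydrogen and is a stereocentre as drawn, and C6 is a ring methylene between C9 and S2.

At the saddle point that links these structures, the aldehyde's carbonyl group is s-trans to the reacting C9-C6 double bond. How high is the barrier to that saddle point?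

Energies are electronic, at B3LYP-D3(BJ)/def2-SVP; the barrier is counted from the complex of the two partners; each number in a solvent rests on single points at the gas-phase geometries and is set against the gas phase; 0.5 kcal/mol or less counts as about the same. The calculation gives this step a barrier of 9.5 kcal/mol in the gas phase. In acetonitrile the conductor-like model raises the barrier by 0.6 kcal/mol and SMD raises it by 0.8 kcal/mol. In toluene the conductor-like model raises the barrier by 0.3 kcal/mol and SMD raises it by 0.6 kcal/mol: the first counts as about the same as in the gas phase. Between the two solvents in the conductor-like model the barrier differs by 0.3 kcal/mol, which counts as about the same. Charges are IAO charges. The labelled atoms as drawn are C3, N7 and S2 of the row and C9 and C6 of the carbon-carbon double bond, and at them C3-C9 and S2-C6 form, C3-N7 drops to a double bond and C9-C6 drops to a single bond. At the transition state the labelled atoms bear 0.22 e more charge, signs aside, than at the reactant end of the path. Take 100 steps computed alike whose labelled atoms bear over 0.10 e more charge, signs aside, at the transition state: acetonitrile in the conductor-like model lowers the barrier in 64 of them, leaves it about the same in 20 and raises it in 16; this step is among the 16 with the higher barrier; in SMD acetonitrile raises this step's barrier.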